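The bonds to be made and broken are read from `C1=[CH:5][C:2](C[CH:4]=[O:1])([OH:8])C1>>C1=[CH:5][CH:4]([OH:1])C[C:2](=[O:8])C1`: C4-C5 forms, O1-H8 forms, C2-C5 breaks and O8-H8 breaks. What changes in this step is this: a carbon-carbon bond forms, a hydrogen-oxygen bond forms, a carbon-carbon bond breaks, a hydrogen-oxygen bond breaks, a carbon-oxygen single bond becomes a double bond and a carbon-oxygen double bond becomes a single bond; the class of this step holds steps that start from one molecule, taken from two public data sets and computed anew, that share one pattern of such changes with it. Membership goes by the changing bonds and by which of them share an atom, not by what else the molecule bears; the largest member has 10 non-hydrogen atoms. The reactant is a cyclobutene with a side chain: its four-membered carbon ring holds one double bond, with C5 at one end of it, bearing one hydrogen. C2, bonded to C5, is the ring carbon that carries no hydrogen; its four neighbours are C5, a ring methylene, the hydroxyl oxygen O8, which bears H8, and a methylene of the side chain. That side-chain methylene joins C2 to C4, an aldehyde carbon with one hydrogen and a double bond to O1. C2-C5 is a bond of the four-membered ring, and the ring opens with its loss. C2-O8 rises to a double bond and C4-O1 drops to a single bond. At the saddle point the reacting atoms O1, C4, C5, C2, O8 and H8 form a ring of six atoms. The product has a six-membered carbon ring, with C2 now a ketone carbon and C4 bearing one hydrogen and the hydroxyl group made up of O1 and the former H8. In this class one molecule passes through the saddle point; level, geometries and harmonic frequencies: B3LYP-D3(BJ)/def2-SVP; an ideal gas, 298.15 K, 1 atm; barriers count from the minimum at the reactant end of the path. Zero-point energy, thermal enthalpy and entropy all change on the way up; the first two changes, and minus the temperature times the third, make the electronic barrier a free energy of activation. This step's barrier: 46.5 kcal/mol in electronic energy, 45.8 kcal/mol in free energy; the correction is -0.7 kcal/mol. The class is counted over 162 steps: their median correction is -2.6 kcal/mol, and four in five of them fall between -4.0 kcal/mol and -1.5 kcal/mol; the step told here lies over that range. For a further step of the class: its electronic barrier less 2.6 kcal/mol, margin 1.4 kcal/mol: enough in at least four of five counted steps. What the median correction gives here, 43.9 kcal/mol, misses the computed 45.8 kcal/mol by 1.9 kcal/mol: outside the margin.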